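A: Start with the structures: `CC(C)[C:4]([C-:7](C#N)[N+:2](C)=[CH2:9])=[O:6]>>CC(C)[C:4]1=[C:7](C#N)[N:2](C)[CH2:9][O:6]1`. N2 carries a methyl group and the methylene end C9, and it bears the formal plus charge. C7, bonded to N2, bears the formal minus charge and a cyano group. C4 is the carbonyl carbon, with O6 on it and an isopropyl group beside it.

B: What has to change between the two sides?

A: C9-O6 forms. C7-C4 rises to a double bond. N2-C9 drops to a single bond, and C4-O6 drops to a single bond. The product holds a five-membered ring. As drawn, from left to right, this step is a ring closure of an acyl azomethine ylide to a 4-oxazoline.

B: Then the open questions are these. How long is the new bond at the saddle point? Does it run ahead of the three others, or do they all move at once?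

A: For the length, the calculation finds C9-O6 at 2.04 Å at the transition state, against C9-O6 at 1.45 Å at the product end of the path.

B: And how far has each bond come in terms of order?

A: The bond orders are of Wiberg's kind, in the IAO basis and the charges are IAO charges, at B3LYP-D3(BJ)/def2-SVP. The saddle point has a bond order of 0.37 for C9-O6 at the transition state, and C9-O6 has covered 33% of the way to its product bond order. Alongside it stand a bond order of 1.33 for C7-C4, a bond order of 1.45 for N2-C9 and a bond order of 1.47 for C4-O6.

B: Where between reactant and product does that place the structure?

A: The transition state is early, and along the path the bonds change in one stage.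

B: What do the two ends of the new bond do in charge?

A: Start with -0.19 e on C9 at the reactant end of the path and -0.47 e on O6. Next come -0.03 e on C9 at the transition state and -0.43 e on O6.

B: How high is the climb, and where does the step end?

A: Energies are given in free energy (low modes after Grimme, 1 M) at ωB97X-D/def2-TZVP//B3LYP-D3(BJ)/def2-SVP in the gas phase, unless something else is named, and a barrier is counted from the reactant at its lowest located minimum. The step has a barrier in free energy (low modes after Grimme, 1 M) above the reactant at its lowest located minimum at ωB97X-D/def2-TZVP//B3LYP-D3(BJ)/def2-SVP in the gas phase that comes to 10.0 kcal/mol. It ends with a reaction energy in free energy (low modes after Grimme, 1 M) between the separate, relaxed molecules of the two sides at ωB97X-D/def2-TZVP//B3LYP-D3(BJ)/def2-SVP in the gas phase that comes to -5.6 kcal/mol.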